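Student: Which bonds have to be made and broken in `COC(=O)C[N+:9](=[CH2:7])[B-:5](F)(F)[CH2:1]/[CH:6]=[CH:3]/C>>COC(=O)C[N:9]([CH2:7][C@@H:3](C)[CH:6]=[CH2:1])[B:5](F)F`, and what stands on each side of the step?

Tutor: The bond C3-C7 has to be made, and the bond C1-B5 has to be broken. As drawn, from left to right, this step is a transfer of the allyl group from boron to the imine carbon within the adduct of an allylborane with an imine, over a ring of six, giving an aminoborane.

Take the reactant, `[CH2:7]=[N+:9](CC(=O)OC)[B-:5](F)(F)[CH2:1]/[CH:6]=[CH:3]/C`. It is one molecule with two formal charges, plus on N9 and minus on B5, and these two atoms are bonded to each other. N9 is joined by a double bond to C7, a methylene carbon. B5 bears two fluorine atoms and the three-carbon chain C1, C6, C3, whose double bond C3-C6 is drawn trans. C3 carries a methyl group, and N9 carries a methylene bearing the methyl ester group. The ring of six runs through C1, C6, C3, C7, N9 and B5.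

The product, `[CH2:1]=[CH:6][C@H:3](C)[CH2:7][N:9](CC(=O)OC)[B:5](F)F`, is one neutral molecule with no formal charge on any atom. N9-C7 drops to a single bond. C3-C6 drops to a single bond, and C6-C1 rises to a double bond. In the product, C1 is the methylene end of the vinyl group on C3. B5 has three bonds in the product, where it had four in the reactant. C3 is a stereocentre in the product, drawn with one defined configuration.

Geometries, harmonic frequencies and energies are all computed at B3LYP-D3(BJ)/def2-SVP in the gas phase; both reaction energies are differences between the reactant and the product, each at its lowest located minimum, product side less reactant side; the class is one in which one molecule becomes another. The electronic reaction energy of this step, -24.3 kcal/mol, becomes -22.6 kcal/mol with zero-point energy: the correction amounts to +1.7 kcal/mol. The correction is a change in zero-point energy, the energy that every vibration keeps even at absolute zero: no molecule is gained or lost here, so the correction reflects stiffer or softer vibrations, not more or fewer of them. Taking every class together, over 17,607 computed steps in which one molecule becomes another, none larger than 26 non-hydrogen atoms, the median correction is 0.0 kcal/mol, four in five from -0.9 kcal/mol to +1.9 kcal/mol; for a step whose class is not counted, that gives the rule by the count of molecules: the electronic reaction energy as it stands, margin 1.9 kcal/mol. Taken by itself, this class has 192 counted steps with a median correction of +1.8 kcal/mol, and +1.5 kcal/mol to +2.1 kcal/mol holds four in five; this step lies inside that range. With the class known, add 1.8 kcal/mol to a further step's electronic reaction energy to get the one with zero-point energy, with a margin of 0.3 kcal/mol, that range's farthest reach from its median, which covers at least four in five of the counted steps; neither margin says how accurate a reaction energy is at this level: each measures the spread of the correction. Worked on this step, the rule by the count of molecules keeps -24.3 kcal/mol; the calculation has -22.6 kcal/mol; the two lie 1.7 kcal/mol apart, inside the count's margin of 1.9 kcal/mol. With the class's median instead, -24.3 kcal/mol plus 1.8 kcal/mol makes -22.5 kcal/mol, 0.1 kcal/mol away from the computed -22.6 kcal/mol, inside the class's margin of 0.3 kcal/mol; on this step the class's rule is the closer of the two.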